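The 4-fluorophenyl member: `Fc1ccc([C:6](=[CH2:5])[N-:2][N+:8]#[C:4]c2ccccc2)cc1>>Fc1ccc([C:6]2=[N:2][N:8]=[C:4](c3ccccc3)[CH2:5]2)cc1`

The difluoromethyl member: `FC(F)[C:6](=[CH2:5])[N-:2][N+:8]#[C:4]c1ccccc1>>FC(F)[C:6]1=[N:2][N:8]=[C:4](c2ccccc2)[CH2:5]1`

Taken from left to right as drawn, the one reaction is a 1,5-electrocyclisation of an N-vinyl nitrile imine and so is the other.

One change separates the two structures: the group on C6 is 4-fluorophenyl in the 4-fluorophenyl member and difluoromethyl in the difluoromethyl member. Everything else in these notes on the drawings covers both members at once.

On the left-hand side, each member is an open chain: the methylene end C5 is double-bonded to C6, C6 is bonded to N2, N2 to N8, and N8 is triple-bonded to C4. N2 carries a formal negative charge and N8 a formal positive one.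

On the right-hand side, each member is a neutral five-membered ring with two nitrogens in it. The ring closes through C4-C5, the one new bond between atoms that were unconnected on the left-hand side. C6-C5 drops to a single bond, and N2-C6 rises to a double bond. C4-N8 is triple on the left-hand side and double on the right-hand side. No bonded pair of atoms is separated, and both formal charges are gone.

Now the changed group. On both sides it stands directly on C6, an atom whose bonds change, and C6 is next to C5, one end of the new bond. In the 4-fluorophenyl member, a ring carbon is attached to C6, and the fluorine is para to that carbon. In the difluoromethyl member, the attached carbon bears two fluorines and one hydrogen.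

The structures of reactants and products were optimised once, in the gas phase, and both media use them; reaction energies are ranked with their signs, the more negative being the lower, and not ranked at 1.0 kcal/mol or less apart; right-hand side less left-hand side, taken between the reactant and the product, each at its lowest located minimum: that is either member's reaction energy; what is compared throughout is the electronic reaction energy at B3LYP-D3(BJ)/def2-SVP.

The 4-fluorophenyl member has a reaction energy of -42.4 kcal/mol in the gas phase, the difluoromethyl member one of -38.7 kcal/mol: the 4-fluorophenyl member is lower in reaction energy by 3.7 kcal/mol.

In a conductor-like polarizable continuum model of acetonitrile, -45.9 kcal/mol is computed as the reaction energy of the 4-fluorophenyl member, -41.7 kcal/mol as that of the difluoromethyl member: the 4-fluorophenyl member is lower in reaction energy by 4.2 kcal/mol.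

Run the difluoromethyl member's reaction forwards and the 4-fluorophenyl member's backwards, on paper: the energy of that exchange is the difluoromethyl member's reaction energy less the 4-fluorophenyl member's.

Putting the conductor-like model of acetonitrile in place of the gas phase shifts the 4-fluorophenyl member's reaction energy by -3.5 kcal/mol and the difluoromethyl member's by -3.0 kcal/mol; the difference between the two changes by 0.5 kcal/mol, from +3.7 kcal/mol to +4.2 kcal/mol.

For 86 pairs from 59 reactions of the class, signs aside, the median is 3.5 kcal/mol for a reaction energy's shift and 0.5 kcal/mol for a difference's change, and 1.0 kcal/mol bounds the change in eight pairs out of ten; a lower member can be named in the gas phase in 54 pairs: in the conductor-like model of acetonitrile the same member is lower in 44, the other in none, and the call is too close in 10; this pair is part of that count.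

On a further pair from this class, carry the difference in the gas phase over unchanged; eight times out of ten the difference in the conductor-like model of acetonitrile lies within 1.0 kcal/mol of that; the ranking is kept in 44 of 54 ranked pairs; one reaction energy alone shifts by 3.5 kcal/mol in the median, at least double the 0.5 kcal/mol of a difference; the counts compare one setting with the other and give no verdict on the continuum model.

For this pair the rule is off by 0.5 kcal/mol, a miss within the 1.0 kcal/mol that covers eight pairs in ten; the ranking is the same both times: the 4-fluorophenyl member lies lower in the gas phase and in the conductor-like model of acetonitrile.

How often such an estimate holds was counted on some computed cases of the class; for further cases it may hold less often.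

On the same geometries the more reliable ωB97M-V/def2-TZVP gives gas-phase reaction energies of -52.7 kcal/mol for the 4-fluorophenyl member and -50.5 kcal/mol for the difluoromethyl member.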